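Start with the groups on the left side of `CC[C:7](=[O:3])/[C:5](OC(C)=O)=[C:2](/C)[O:1][C:8](C)=O>>CC/[C:7]([O:3][C:8](C)=O)=[C:5](\OC(C)=O)[C:2](C)=[O:1]`. C7 is a ketone carbon: it carries an ethyl group and the carbonyl oxygen O3. Next to it stands C5, an alkene carbon with an acetoxy group of its own. C5 is double-bonded to C2, and C2 carries a methyl group and a second acetoxy group, attached through O1. The acetyl carbon of that second group is C8. Read along the backbone and you get a chain of five atoms, O3, C7, C5, C2 and O1, with a ketone oxygen at one end and an enol ester oxygen at the other. The acetyl group on O1 is the group to watch. The acetoxy group on C5 keeps its bonds as drawn on both sides.

Now the right side. C8 sits on O3, and O1 is a ketone oxygen on C2. The acetyl group has passed from one end of the chain to the other, inside the one molecule. O3-C8 forms and O1-C8 breaks. The double bonds shift along the chain to match: C7-C5 rises to a double bond, and C2-O1 rises to a double bond, while O3-C7 drops to a single bond and C5-C2 drops to a single bond. Both sides hold one ketone, one carbon-carbon double bond and two acetoxy groups. What differs is the end that holds the ketone: the ethyl end on the left, the methyl end on the right. All of these bond changes belong to one step, with one saddle point between the two structures.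

Energies are electronic, at B3LYP-D3(BJ)/def2-SVP; the barrier is counted from the minimum at the reactant end of the path; each number in a solvent rests on single points at the gas-phase geometries and is set against the gas phase; 0.5 kcal/mol or less counts as about the same. In the calculation, the acetyl transfer from O1 to O3 has a barrier of 12.3 kcal/mol in the gas phase. In the conductor-like model acetonitrile raises the barrier by 0.7 kcal/mol and toluene raises it by 0.4 kcal/mol: the second counts as about the same as in the gas phase. In SMD acetonitrile raises the barrier by 0.3 kcal/mol and toluene leaves it unchanged to the tenth of a kcal/mol: both count as about the same as in the gas phase. The conductor-like model and SMD lie within 0.5 kcal/mol of each other in the barrier, for each solvent. The charges are IAO charges. The labelled atoms are the acetyl carbon C8, the two oxygens O1 and O3, and the three chain carbons C7, C5 and C2: at them O3-C8 forms, O1-C8 breaks, C7-C5 and C2-O1 rise to double bonds, and O3-C7 and C5-C2 drop to single bonds. The labelled atoms bear about as much charge, whatever its sign, at the transition state as at the reactant end of the path. Take 100 steps computed alike whose labelled atoms bear about as much charge, signs aside, at the transition state: acetonitrile in the conductor-like model lowers the barrier in 46 of them, leaves it about the same in 36 and raises it in 18; this step is among the 18 with the higher barrier; in SMD acetonitrile leaves this step's barrier about the same.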